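`[CoH:5]<-1(<-[CH:3](Cn2c(=O)c3c(nc(n3C)-c3ccccc3)n(c2=O)C)=[CH2:1]1)(<-[C-:4]#[O+])(<-[C-]#[O+])<-[P:6](c1ccccc1)(c1ccccc1)c1ccccc1`

A: Cobalt Co5 holds the hydride H5 and the alkene C3-C1 in this cobalt alkene hydride complex: `[CoH:5]<-1(<-[CH:3](Cn2c(=O)c3c(nc(n3C)-c3ccccc3)n(c2=O)C)=[CH2:1]1)(<-[C-:4]#[O+])(<-[C-]#[O+])<-[P:6](c1ccccc1)(c1ccccc1)c1ccccc1>>[Co:5](<-[P:6](c1ccccc1)(c1ccccc1)c1ccccc1)(<-[C-:4]#[O+])([C@@H:3]([CH3:1])Cn1c(n(C)c2c(c1=O)n(c(n2)-c1ccccc1)C)=O)<-[C-]#[O+]`

B: The ligands of Co5 at the start include triphenylphosphine and two carbon monoxide ligands. A methylene on C3 carries a xanthine group with a phenyl ring.

A: What kind of step do we have here?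

B: The step is a hydride shift from cobalt to the end carbon of a bound alkene.

A: And the method behind the figures?

B: The neural network potential OrbMol v2 produced both energies and geometries; OrbMol v2 approximates ωB97M-V/def2-TZVPD, and a small network taught at this level on like steps corrected both geometries and energies.

A: Which bonds change?

B: C1-H5 forms while Co5-H5 and Co5-C1 turn into an agostic contact. At the end H5 and C1 are held by Co5 in an agostic contact that is not drawn.

A: How does the alkene stand?

B: The alkene starts turned across the bond from Co5 to H5 and must line up on the way.

A: And the phosphine?

B: At the start P6 stands opposite H5 on Co5, and at the end it still stands opposite H5.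

A: Now tell me about the forecast.

B: The forecaster had the structures, the type of step, the method and a remark on the start, but no number. The forecaster reasoned that the strongly donating phosphine P6 loosened Co5-H5 and readied the hydride to move, while the carbonyls withdrew electron density and left the alkene only moderately held. It judged the turn of the alkene a modest cost on cobalt, yet one added to the climb, as the saddle needed Co5, C3, C1 and H5 in one plane. It expected further cost from the heterocycle on C3 pressing against the phenyl rings and the carbonyls, and placed the barrier somewhat above that of a simple unhindered alkene. It reasoned that the product, an unsaturated secondary alkyl, gained a strong carbon-hydrogen bond and a cobalt-carbon bond but lost the cobalt-hydrogen bond and the hold on the alkene, with only partial help from an agostic contact. The forecaster judged the reaction near thermoneutral, slightly uphill. It expected a fairly early to middling, hydride-like saddle, with H5 still near cobalt and C1-H5 still long.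

A: What did the calculation find?

B: The zero is the starting minimum, with gas-phase electronic energy. The step passes through a saddle point 9.6 kcal/mol above the start. The barrier belongs to a single starting conformer. On the barrier the forecaster offered 12.0 kcal/mol, which is 2.4 kcal/mol too high.

A: And the end of the step?

B: The end lies 5.2 kcal/mol above the start, which leaves 4.4 kcal/mol for the reverse step. On end minus start the forecaster gave 2.0 kcal/mol, which is 3.2 kcal/mol too low.

A: Follow the moving hydrogen for me.

B: At the saddle point C1-H5 is 1.64 Å, in the product form 1.21 Å. For C1-H5 in the transition structure the guess came to 1.70 Å, 0.06 Å too long. At the transition state Co5-H5 measures 1.49 Å; it is 1.46 Å in the reactant form and 1.65 Å in the product form. The guess for Co5-H5 in the transition state, 1.53 Å, proved 0.04 Å too long.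

A: What about the carbons of the alkene?

B: Co5-C1 passes from 2.06 Å in the reactant form to 2.11 Å in the transition structure and to 2.14 Å in the product form. At the transition state Co5-C3 is 2.08 Å, in the product form 1.98 Å. C3-C1 is 1.40 Å in the reactant form, 1.41 Å in the transition state and 1.48 Å in the product form.

A: And the other ligands?

B: Co5-P6 goes from 2.23 Å in the reactant form to 2.18 Å in the transition structure and to 2.14 Å in the product form. Co5-C4 passes from 1.77 Å through 1.79 Å at the saddle to 1.82 Å. At the saddle, the angle C3-Co5-H5 is 88° at the transition state.

A: What else belongs to the picture?

B: All three points were calculated as singlets. The electronic energies contain no zero-point energy, while a hydrogen moves in this step. Forms with the ligands rearranged were not computed. No other reactive group of the molecule was tested. Which carbon ends on cobalt was set by the drawing and not found by the calculation.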